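The bonds to be made in `CC(=O)[N-:3]/[N+:9](C)=[N:2]/C.C1CC1[CH:4]=[CH2:8]>>CC(=O)[N:3]1[N:9](C)[N:2](C)[C@@H:4](C2CC2)[CH2:8]1` are N2-C4 and N3-C8. As drawn, from left to right, this step is a 1,3-dipolar cycloaddition of an azimine to an alkene. No bond has to be broken outright, and the changes elsewhere lie in the bonds between the atoms that react.

The azimine `CC(=O)[N-:3]/[N+:9](C)=[N:2]/C` is an open chain of three nitrogen atoms, N3, N9 and N2. N3 stands at one end of the chain and carries the acetyl group and the formal negative charge. N9 is the central atom; it carries a methyl group and the formal positive charge, and a double bond joins it to N2. N2 stands at the other end of the chain and carries the second methyl group. The alkene `C1CC1[CH:4]=[CH2:8]` has its double bond between C4 and C8. C4 carries one hydrogen and the cyclopropyl group, and C8 is the unsubstituted methylene end.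

The new bonds pair the ends of the chain with the ends of the alkene: N2, with its methyl group, is joined to C4, which bears the cyclopropyl group, and N3, with its acetyl group, is joined to the methylene carbon C8. N2-N9 drops to a single bond. C4-C8 drops to a single bond. N9-N3 is drawn as a single bond on both sides of the arrow.

In `CC(=O)[N:3]1[N:9](C)[N:2](C)[C@@H:4](C2CC2)[CH2:8]1` the atoms N3, N9, N2, C4 and C8 stand in one new ring, and the formal charges are gone. C4 is now a stereocentre, drawn as one configuration.

Both barriers are electronic energies in the gas phase, counted from the separated molecules, on geometries from B3LYP-D3(BJ)/def2-SVP. This step's barrier reads 2.1 kcal/mol at B3LYP-D3(BJ)/def2-SVP and 8.1 kcal/mol at B3LYP-D3(BJ)/def2-TZVP, a move by +6.0 kcal/mol. In its class, 162 steps computed alike, the same change comes to +6.4 kcal/mol in the median and to between +4.5 kcal/mol and +7.8 kcal/mol in eight of ten: this step lies inside that span. In eight of ten or more of these steps the class's median, added to the barrier at B3LYP-D3(BJ)/def2-SVP, gave the barrier at B3LYP-D3(BJ)/def2-TZVP to within 1.9 kcal/mol: on a next step of the class computed alike allow for that much. For this step too the sum came within the allowance: 8.5 kcal/mol, 0.4 kcal/mol from its barrier at B3LYP-D3(BJ)/def2-TZVP; with nothing added the two barriers lie 6.0 kcal/mol apart; this step is itself among the 162 steps counted.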